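A: Look at the groups in `CC[C:4]1=[CH:5][CH2:7][S:9](=O)(=O)[C@H:3]1C>>CC/[C:4]([CH:5]=[CH2:7])=[CH:3]/C.O=[S:9]=O`. An ethyl group sits on C4, a methyl group and one hydrogen sit on C3, C5 carries one hydrogen, C7 is a methylene, and S9 carries two oxygens.

B: And what holds them together?

A: A five-membered ring drawn as C3, C4, C5, C7 and S9, with a double bond between C4 and C5. The sulfur is joined to C3 and to C7.

B: What has to change to reach the right-hand side?

A: C7-S9 breaks and C3-S9 breaks, and the sulfur leaves with its two oxygens. C7-C5 rises to a double bond. C4-C3 rises to a double bond. C5-C4 drops to a single bond. On the right, C4 holds the ethyl group, C3 holds the methyl group, and C7 is a methylene end.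

A: As drawn, from left to right, this step is a cheletropic loss of sulfur dioxide from a 3-sulfolene to a diene.

B: Where was the geometry found?

A: The saddle point and the minima on both sides were optimised at B3LYP-D3(BJ)/def2-SVP in the gas phase. Every other level here is a single point on those geometries.

B: Then two things are open. How high is the saddle point above the ring, and how far does that number differ from level to level?

A: For the energies, what follows is electronic energy at B3LYP-D3(BJ)/def2-SVP in the gas phase wherever nothing else is named, with each barrier counted from the reactant at its lowest located minimum.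

B: What does B3LYP-D3(BJ)/def2-TZVP do to the barrier?

A: For this saddle point, set against B3LYP-D3(BJ)/def2-SVP, B3LYP-D3(BJ)/def2-TZVP//B3LYP-D3(BJ)/def2-SVP raises the barrier, counted from the reactant at its lowest located minimum, by 6.2 kcal/mol, both in electronic energy in the gas phase.

B: And M06-2X/6-311+G(d,p), where both the functional and the basis set differ?

A: Here, set against B3LYP-D3(BJ)/def2-SVP, M06-2X/6-311+G(d,p)//B3LYP-D3(BJ)/def2-SVP raises the barrier, counted from the reactant at its lowest located minimum, by 10.0 kcal/mol, both in electronic energy in the gas phase.

B: And M06-2X/def2-TZVP?

A: For the same step, set against B3LYP-D3(BJ)/def2-SVP, M06-2X/def2-TZVP//B3LYP-D3(BJ)/def2-SVP raises the barrier, counted from the reactant at its lowest located minimum, by 13.7 kcal/mol, both in electronic energy in the gas phase.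

B: Those are the shifts. How high is the saddle point itself at each level?

A: Taking the levels in the same order, with the saddle point and the minima on both sides kept as optimised at B3LYP-D3(BJ)/def2-SVP, the barrier in electronic energy above the reactant at its lowest located minimum in the gas phase comes to 23.1 kcal/mol at B3LYP-D3(BJ)/def2-SVP, 29.3 kcal/mol at B3LYP-D3(BJ)/def2-TZVP, 33.2 kcal/mol at M06-2X/6-311+G(d,p) and 36.8 kcal/mol at M06-2X/def2-TZVP.

B: Now the two sides of the step. On the right stand the diene `C=C/C(=C\C)CC` and `O=S=O`, on the left `CCC1=CCS(=O)(=O)[C@H]1C`. What lies between them?

A: At the level of the geometry, the step has a reaction energy of 11.5 kcal/mol in electronic energy between the separate, relaxed molecules of the two sides at B3LYP-D3(BJ)/def2-SVP in the gas phase.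

B: And the other three levels?

A: Next comes a reaction energy of 15.6 kcal/mol in electronic energy between the separate, relaxed molecules of the two sides at B3LYP-D3(BJ)/def2-TZVP//B3LYP-D3(BJ)/def2-SVP in the gas phase. Then comes a reaction energy of 17.9 kcal/mol in electronic energy between the separate, relaxed molecules of the two sides at M06-2X/6-311+G(d,p)//B3LYP-D3(BJ)/def2-SVP in the gas phase. The list closes with a reaction energy of 20.2 kcal/mol in electronic energy between the separate, relaxed molecules of the two sides at M06-2X/def2-TZVP//B3LYP-D3(BJ)/def2-SVP in the gas phase.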